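`O=C1CC[N+:9](=[CH2:4])[N-:2]1.COC[C:8]#[CH:1]>>COC[C:8]1=[CH:1][CH2:4][N:9]2CCC(=O)[N:2]21`

`O=C1CC[N+:9](=[CH2:4])[N-:2]1.Br[C:8]#[CH:1]>>O=C1CC[N:9]2[CH2:4][CH:1]=[C:8](Br)[N:2]12`

As drawn, from left to right, either reaction is a 1,3-dipolar cycloaddition of an azomethine imine to an alkyne.

Same in the methoxymethyl member and the bromo member: the azomethine imine. It is a five-membered ring holding a carbonyl group, two methylene groups and two nitrogens bonded to each other. The ring nitrogen N9 carries the positive charge and, by a double bond, an exocyclic methylene carbon, C4. N2, the negative end, sits between N9 and the carbonyl carbon. The partner in each reaction is a terminal alkyne, with hydrogen on C1 and the substituent on C8.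

Two bonds form in both: C4-C1 and N2-C8. C4-N9 drops to a single bond, and C1-C8 goes from triple to double as drawn. No bond breaks in the drawing.

The one change is the group on C8, an atom that takes up a new bond. The methoxymethyl member has a methylene carbon there, joined to an oxygen that bears a methyl group; the bromo member has a bromine atom directly on C8.

Each product is a neutral bicycle of two five-membered rings that share the nitrogen-nitrogen bond: the original ring with its carbonyl group, and a new one. In the new ring, C1-C8 is the double bond, and the group stays on C8, now bonded to N2.

Which barrier is the lower is said only for gaps over 1.0 kcal/mol; the numbers compared are barriers at B3LYP-D3(BJ)/def2-SVP in the gas phase; the zero of both barriers is the separated molecules; the geometries come from B3LYP-D3(BJ)/def2-SVP for both kinds of energy, the harmonic frequencies from the same level; a zero-point-corrected energy holds the electronic energy and the zero-point energy of the harmonic vibrations.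

In electronic energy the barrier is 2.7 kcal/mol for the methoxymethyl member and 5.5 kcal/mol for the bromo member; between the two lies a gap of 2.8 kcal/mol, the methoxymethyl member being the lower.

The methoxymethyl member comes to a barrier of 3.8 kcal/mol in the zero-point-corrected energy, the bromo member to one of 6.4 kcal/mol: the methoxymethyl member has the lower barrier, by 2.6 kcal/mol.

Between electronic energy and the zero-point-corrected energy the two barriers move by +1.1 kcal/mol (the methoxymethyl member) and +0.9 kcal/mol (the bromo member); the gap between the two, counted as the bromo member's barrier less the methoxymethyl member's, changes from +2.8 kcal/mol to +2.6 kcal/mol, by 0.2 kcal/mol.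

Among 147 counted pairs that 168 reactions of the class form, a gap moves by 0.2 kcal/mol in the median where a barrier moves by 1.0 kcal/mol (sizes alone), and by 0.3 kcal/mol or less in eight pairs of ten; the order that is called in electronic energy, in 103 pairs, stands in the zero-point-corrected energy in 101, is turned round in none and is too close to call in 2; this pair is among those counted.

Should a further pair of this class come up, carry the gap over from electronic energy to the zero-point-corrected energy unchanged and allow 0.3 kcal/mol, which covers eight cases of ten; a barrier by itself moves by 1.0 kcal/mol in the median, at least twice as far as a gap (0.2 kcal/mol); what is counted is what the change of the kind of energy does to a pair's gap, not the error of the harmonic treatment.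

Worked on this pair: a move of 0.2 kcal/mol, within the allowance of 0.3 kcal/mol; the pair's order holds: the methoxymethyl member has the lower barrier in electronic energy and in the zero-point-corrected energy.

How often such an estimate holds was counted on some computed cases of the class; for further cases it may hold less often.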